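How high is the barrier when a methoxy group and a dimethylamino group trade places on two neighbouring carbons?

Take the drawing and read off which groups sit on the reacting atoms: `C[O:9][CH2:3][CH:5](C)[N:7](C)C>>C[O:9][CH:5](C)[CH2:3][N:7](C)C`. The steps classed with this one are steps that start from one molecule, taken from two public data sets and computed anew; they share one pattern of bonds with it: a carbon-nitrogen bond forms, a carbon-oxygen bond forms, a carbon-nitrogen bond breaks and a carbon-oxygen bond breaks. For the class it counts which bonds change and which of them share an atom, nothing else in the molecule; no member has more than 9 non-hydrogen atoms.

The reactant is an open chain of eight non-hydrogen atoms: six carbons, one oxygen and one nitrogen. It holds an ether oxygen and a tertiary amine nitrogen on neighbouring carbons. C3 is a methylene carbon with two hydrogens, and it carries O9. O9 has one further bond, to a methyl group. C5 is bonded to C3 and is a methine carbon: it bears one hydrogen, a methyl group and N7. N7 carries two methyl groups and has no hydrogen.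

In this step C3-O9 breaks and C5-N7 breaks. C3-N7 forms and C5-O9 forms. At the saddle point the reacting atoms C3, C5, N7 and O9 form a ring of four atoms. What is new in the product lies in those two new bonds: the methylene carbon C3 now bears the dimethylamino group, and C5 now bears the methoxy group beside its methyl group.

In this class one molecule passes through the saddle point; its barriers here are measured from the minimum at the reactant end of the path, at B3LYP-D3(BJ)/def2-SVP, gas phase, on that level's own geometries and harmonic frequencies. At absolute zero the vibrations still hold energy, the zero-point energy; its change up to the saddle point corrects the electronic barrier. This step has an electronic barrier of 78.2 kcal/mol; with zero-point energy it stands at 74.5 kcal/mol: a correction of -3.7 kcal/mol. 104 of this class's steps give a median correction of -4.0 kcal/mol; their middle four fifths span -4.6 kcal/mol to -2.8 kcal/mol; the step told here lies inside that range. On a further step of the class take 4.0 kcal/mol off the electronic barrier and keep a margin of 1.2 kcal/mol: that held in at least four of five counted steps. Tried on this step: 78.2 kcal/mol with 4.0 kcal/mol taken off comes to 74.2 kcal/mol; the calculation gives 74.5 kcal/mol: 0.3 kcal/mol off, inside the margin.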